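Look at what sits on the reacting atoms in `C=C[C:2](C(=O)OC)=[N+:9]=[N-:4].COCC[C:6]#[CH:8]>>C=C[C@@:2]1(C(=O)OC)[N:9]=[N:4][CH:8]=[C:6]1CCOC`. C2 carries a vinyl group and an ester group, and N9 links it to the terminal nitrogen N4. On the other molecule, C8 is the alkyne end with its hydrogen, and C6 carries a chain ending in a methoxy group. What has to happen? C2-C6 forms and N4-C8 forms, and C2 ends up quaternary in a ring of five atoms. As drawn, from left to right, this step is a 1,3-dipolar cycloaddition of a diazo compound to an alkyne.

How high should the barrier be? The forecaster reasoned that the ester and vinyl groups would spread the carbanionic character at C2 and lower the energy of the starting diazo compound, which should raise the barrier. It thought the alkyne would be neither activated nor strongly polarised, since the ether oxygen should be too remote to take part. The forecaster expected the chain on C6 to lie next to the quaternary C2 and to add some cost at the transition state. And how much energy should come out? The forecaster judged that two pi bonds would be traded for two sigma bonds and that the high-energy diazo unit would be consumed, so the step should be clearly downhill. It expected the quaternary C2 and the lost ester stabilisation to temper that release.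

Turn to the calculation: here the level is ωB97M-V/def2-TZVP//B3LYP-D3(BJ)/def2-SVP in the gas phase, energies are told in electronic energy and a barrier is measured from the separated molecules, save where something else is named. For this step you get a barrier of 21.2 kcal/mol at ωB97M-V/def2-TZVP//B3LYP-D3(BJ)/def2-SVP in the gas phase, in electronic energy, above the separated molecules. On the height of the climb: the blind forecast of 19.0 kcal/mol for the barrier in electronic energy above the separated molecules at ωB97M-V/def2-TZVP//B3LYP-D3(BJ)/def2-SVP in the gas phase proved 2.2 kcal/mol too low.

What happens if you keep the structures and change the method? One set of structures, the saddle point and the minima on both sides as optimised at B3LYP-D3(BJ)/def2-SVP, gives a barrier in electronic energy above the separated molecules in the gas phase of 14.6 kcal/mol at B3LYP-D3(BJ)/def2-SVP, 14.7 kcal/mol at PBE0-D3(BJ)/def2-SVP, 19.4 kcal/mol at PBE0-D3(BJ)/def2-TZVP and 21.2 kcal/mol at ωB97M-V/def2-TZVP. Now take the level of the geometries as your reference. Set against B3LYP-D3(BJ)/def2-SVP, PBE0-D3(BJ)/def2-SVP//B3LYP-D3(BJ)/def2-SVP moves the barrier, counted from the separated molecules, by 0.1 kcal/mol: the two values count as about the same; both barriers are in electronic energy in the gas phase. Next, set against B3LYP-D3(BJ)/def2-SVP, PBE0-D3(BJ)/def2-TZVP//B3LYP-D3(BJ)/def2-SVP raises the barrier, counted from the separated molecules, by 4.8 kcal/mol; both barriers are in electronic energy in the gas phase.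

Where does the step lead? The calculation puts it at a reaction energy of -37.7 kcal/mol at ωB97M-V/def2-TZVP//B3LYP-D3(BJ)/def2-SVP in the gas phase, in electronic energy, between the minima at the two ends of the path. The same path shows a reaction energy of -32.7 kcal/mol at B3LYP-D3(BJ)/def2-SVP in the gas phase, in electronic energy, between the minima at the two ends of the path. The separate molecules give a reaction energy of -43.5 kcal/mol at ωB97M-V/def2-TZVP//B3LYP-D3(BJ)/def2-SVP in the gas phase, in electronic energy, between the separate, relaxed molecules of the two sides. As to the balance of the whole step, the blind forecast of -33.0 kcal/mol for the reaction energy in electronic energy between the separate, relaxed molecules of the two sides at ωB97M-V/def2-TZVP//B3LYP-D3(BJ)/def2-SVP in the gas phase proved 10.5 kcal/mol too high.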